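Bonds to make and break in `C[C:2](C)=[CH:5][CH2:6][S@:7](C)=[O:3]>>C[C:2](C)([CH:5]=[CH2:6])[O:3][S:7]C`: C2-O3 has to be made, C6-S7 has to be broken. As drawn, from left to right, this step is a [2,3]-sigmatropic rearrangement of an allylic sulfoxide or selenoxide (the Mislow-Evans type).

The reactant is a neutral open chain, and the reacting atoms run along it as C2, C5, C6, S7, O3. C2 is the alkene carbon with two methyl groups and no hydrogen on it. C5 is the other alkene carbon; it has one hydrogen and is joined to the methylene carbon C6. C6 is bonded to S7. S7 bears a methyl group and O3, drawn doubly bonded to it, and S7 is drawn as a stereocentre with its configuration marked. O3 is terminal and has no other neighbour. C2 and O3 sit at opposite ends of that chain, so the new bond joins its two ends.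

Three further bonds change order, and the drawings show each of them. C5-C6 rises to a double bond. C2-C5 drops to a single bond. S7-O3 drops to a single bond. The methyl groups are spectators: two stay on C2, one stays on S7. At the saddle point the reacting atoms form a ring of five atoms.

The product is a sulfenate ester. C2 now bears O3, its two methyl groups and a terminal vinyl group, and S7 bears O3 and its methyl group, with the stereo mark gone.

Counted from the reactant at its lowest located minimum: electronic energies, gas phase, geometries from B3LYP-D3(BJ)/def2-SVP throughout. This step's barrier is 11.6 kcal/mol at B3LYP-D3(BJ)/def2-SVP and 24.3 kcal/mol at ωB97M-V/def2-TZVP: it moves by +12.7 kcal/mol. The class's own record, 99 steps computed alike: a median move of +12.1 kcal/mol, eight of ten from +7.3 kcal/mol to +13.6 kcal/mol: this step lies inside that span. What to allow for on a next step of this class computed alike: 4.8 kcal/mol around the barrier at B3LYP-D3(BJ)/def2-SVP with the class's median added, as in eight of ten or more of these steps. For this step too the sum came within the allowance: 23.7 kcal/mol, 0.6 kcal/mol from its barrier at ωB97M-V/def2-TZVP; without the median added the miss is 12.7 kcal/mol; this step is itself among the 99 steps counted.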